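A methyl ester group and a phenoxy group sit on the two alkene carbons of the ring in this reaction: `COC(=O)[C:2]1=[C:10](Oc2ccccc2)[O:4][C:1](=[O:7])[C:5]1=[O:3]>>COC(=O)[C:2]([C:10](Oc1ccccc1)=[O:4])=[C:5]=[O:3].[C-:1]#[O+:7]`. The step drawn here, read from left to right, is a loss of carbon monoxide from a furan-2,3-dione to an alpha-oxoketene.

What does the ring of the reactant consist of? Five atoms: C2, C10, O4, C1 and C5, with a carbon-carbon double bond between C2 and C10. C2 carries the methyl ester group. C10 carries the phenoxy group, so C10 is bonded to two oxygens, O4 in the ring and the phenoxy oxygen. C1 and C5 are neighbouring carbonyl carbons: C1 carries O7 and is bonded to the ring oxygen O4, while C5 carries O3 and is bonded to C2. None of the five ring atoms bears a hydrogen, and C1 has no substituent beyond O4, C5 and O7.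

Which bonds have to change? Two bonds break, O4-C1 and C1-C5, and these are the two links that tie C1 into the ring. No new pair of atoms is joined. C1 leaves with O7 as carbon monoxide, and C1-O7 rises to a triple bond. What happens to the rest of the ring? O4 stays on C10, O4-C10 rises to a double bond, and C2-C10 drops to a single bond. C5-C2 rises to a double bond. O3 stays on C5, drawn with a double bond on both sides of the arrow. What is new in the open-chain product? C5 is now a ketene carbon with two neighbours, C2 and O3, and C10 is now the carbonyl carbon of a phenyl ester, so C2 bears two ester groups and the ketene carbon.

Electronic energies in the gas phase, barriers from the reactant at its lowest located minimum; both levels on geometries from B3LYP-D3(BJ)/def2-SVP. 20.1 kcal/mol at B3LYP/def2-SVP, 19.6 kcal/mol at B3LYP-D3(BJ)/def2-SVP: this step's barrier moves by -0.5 kcal/mol between the two. For that change the class's median is -0.5 kcal/mol over 219 steps computed alike; eight of ten lie between -1.0 kcal/mol and -0.2 kcal/mol; this step lies inside that span. Between B3LYP/def2-SVP and B3LYP-D3(BJ)/def2-SVP the class's median move is small, -0.5 kcal/mol: on a next step of this class computed alike it is the allowance that counts: 0.5 kcal/mol around the barrier at B3LYP/def2-SVP with the median added, as in eight of ten or more of these steps. For this step too the sum came within the allowance: 19.6 kcal/mol, 0.0 kcal/mol from its barrier at B3LYP-D3(BJ)/def2-SVP.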